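Beside each moving bond I look for a chlorine on the benzene ring and a bare nitrogen in the five-membered ring. The origin of the geometries and energies is OrbMol v2, a neural network potential. I start with `c12c[n:5][n:4]([c:2]1[n:8]cnc2N1C[C@@H](CCC1)C)-[c:1]1[c:7](ccc[cH:3]1)Cl`, compound P. Its axis N4-C1 runs from a ring nitrogen of a pyrazole, fused to a pyrimidine, to a chlorophenyl ring. Of the four atoms beside the axis of compound P, C2 belongs to a fused ring, N5 is bare, C7 bears a chlorine and C3 bears a hydrogen. Now I turn to `c1c[cH:17][c:11]([c:15](c1)[Cl:10])-[c:9]1[n:16]([CH2:14]CCN2CCC(CC2)c2cccc(c2)NC(=O)C)c2ccccc2[n:13]1`, compound Q. Its axis C9-C11 runs from the carbon between the two nitrogens of a benzimidazole to a chlorophenyl ring. Next to the axis of compound Q, N13 is bare, N16 bears a methylene carbon, C17 bears a hydrogen and C15 bears a chlorine.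

I compare the drawings. Both put a five-membered ring against a benzene ring with a single chlorine beside the axis. Both keep a bare nitrogen on the five-membered ring. The axis starts on a nitrogen in compound P and on a carbon in compound Q. The step, each time, is the passage of two linked aromatic rings through a common plane. I also look farther out. Compound P has a methylpiperidine on its pyrimidine ring, and compound Q has a chain leading to a piperidine and an acetamidophenyl ring. The molecules differ in more than the groups next to the axis.

Now I bring the rings of the first molecule into one plane and pair the edges. At the transition state C2 of compound P faces C3 and N5 faces C7. The twist about N4-C1 of compound P is about 60° in the form it leaves, 0° at the saddle and about 65° in the form it reaches. Where C2 of compound P passes C3, the nearest approach is N8···H3 at 2.09 Å. I do the same for the second molecule. At the transition state N16 of compound Q faces C17 and N13 faces C15. At the saddle point the twist of one ring against the other of compound Q comes to 4°; it is about 65° in the form it leaves and about 55° in the form it reaches. At the transition state, where N16 of compound Q meets C17, H14···H17 is down to 1.68 Å. On the edge where N13 of compound Q faces C15, the closest contact at the transition state is N13···Cl10 at 2.85 Å.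

Then I turn to the energies. The scale is gas-phase electronic energy, from the starting minimum. I find a saddle point 6.2 kcal/mol above the start for compound P. One starting conformer of each molecule was followed. Against that barrier I set a climb of 12.4 kcal/mol to the saddle point for compound Q. The step of compound Q ends 1.9 kcal/mol above its start. I also note 10.5 kcal/mol for the reverse step of compound Q. End minus start of compound P is 0.0 kcal/mol, too little to call one the lower. I put the two barriers side by side. Compound P passes over a barrier 6.2 kcal/mol lower than that of compound Q. I add a word about the numbers. The potential imitates ωB97M-V in def2-TZVPD. I end with the scope of my search. Each molecule has one computed saddle point here, and more may exist.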